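`FC(F)(F)[C:8]#[N+:3][O-:7].C/[CH:5]=[N:2]/c1ccc(F)cc1>>C[C@H:5]1[O:7][N:3]=[C:8](C(F)(F)F)[N:2]1c1ccc(F)cc1`

`C=C[C:8]#[N+:3][O-:7].C/[CH:5]=[N:2]/c1ccc(F)cc1>>C=C[C:8]1=[N:3][O:7][C@H:5](C)[N:2]1c1ccc(F)cc1`

Taken from left to right as drawn, the one reaction is a 1,3-dipolar cycloaddition of a nitrile oxide to an imine and so is the other.

Start with the constant: the left-hand side of the trifluoromethyl member and of the vinyl member holds the same imine, with C5 carrying a methyl group and a hydrogen, and N2 carrying the fluorophenyl ring. Next to it on each left-hand side stands a nitrile oxide, with C8, N3 and O7 in a row: C8 is triply bonded to N3, N3 has a formal plus charge, and O7 has a formal minus charge. The right-hand side of each member is one molecule, a ring of five atoms running C5, O7, N3, C8, N2 and back to C5, with no formal charges. The new bonds are the same in both members: C8-N2 forms and O7-C5 forms. As drawn, no pair of atoms bonded on the left is unbonded on the right. C8-N3 is a double bond on the right, and N2-C5 drops to a single bond. The one group that is changed stands on C8: the trifluoromethyl member has a trifluoromethyl group there, the vinyl member a vinyl group. C8 is an atom whose bonds change, and the group sits directly on it on both sides. On the left, C8 is the carbon end of the nitrile oxide. On the right, it is the ring carbon between N3 and N2, and O7 and C5 each stand one atom away from it in the ring.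

The level B3LYP-D3(BJ)/def2-SVP and the gas phase are common to the four reaction energies; for both members the reaction energy is taken between the separate, relaxed molecules of the two sides, right-hand side less left-hand side; two reaction energies within 1.0 kcal/mol of each other are too close to call; otherwise the more negative one is named as the lower; the same structures, optimised at B3LYP-D3(BJ)/def2-SVP, are used for both kinds of energy, and the harmonic frequencies come from that level; the conditions behind a free energy are an ideal gas at 1 atm for each molecule, and 298.15 K; a product that is one molecule has less free motion than the two reactants had, and only the free energy counts that loss of entropy.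

Taken in electronic energy, the reaction energy is -42.8 kcal/mol in the trifluoromethyl member's case and -38.7 kcal/mol in the vinyl member's; the two differ by 4.1 kcal/mol, with the trifluoromethyl member the lower.

In free energy the trifluoromethyl member shows a reaction energy of -23.6 kcal/mol, the vinyl member one of -20.8 kcal/mol, so that the trifluoromethyl member lies 2.8 kcal/mol lower.

The difference, the vinyl member's reaction energy less the trifluoromethyl member's, is itself a reaction energy: that of a formal exchange, the vinyl member's reaction run forwards and the trifluoromethyl member's run backwards.

From electronic energy to free energy, +19.2 kcal/mol is the shift of the trifluoromethyl member's reaction energy and +17.9 kcal/mol that of the vinyl member's; the difference was +4.1 kcal/mol and becomes +2.8 kcal/mol: a change of 1.3 kcal/mol.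

For 79 pairs from 66 reactions of the class, one reaction energy shifts by 17.2 kcal/mol and a pair's difference by 0.8 kcal/mol (median sizes); in eight pairs out of ten the difference changes by 1.9 kcal/mol at most; ranking is possible in electronic energy for 66 pairs: in free energy the ranking comes out the same in 57, opposite in none, too close to call in 9; this pair was itself counted.

Given a further pair from this class, take the difference as it stands in electronic energy and use that value in free energy: eight pairs out of ten stay within 1.9 kcal/mol; the ranking is kept in 57 of 66 ranked pairs; the 0.8 kcal/mol of a difference compares with 17.2 kcal/mol for a reaction energy on its own: at least double; the 1.9 kcal/mol reflects how the differences scatter, not how accurate the harmonic treatment is.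

This pair's own difference changes by 1.3 kcal/mol between the two settings, within the rule's 1.9 kcal/mol; the ranking is the same both times: the trifluoromethyl member lies lower in electronic energy and in free energy.

How often such an estimate holds was counted on some computed cases of the class; for further cases it may hold less often.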